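The ethoxycarbonyl member: `CCOC(=O)/[C:7]([CH:1]=[CH2:4])=[CH:10]/[CH:6]=[CH:3]\[CH3:2]>>CCOC(=O)[C:7](=[CH:1]/[CH3:4])/[CH:10]=[CH:6]\[CH:3]=[CH2:2]`. The methyl member: `C/[C:7]([CH:1]=[CH2:4])=[CH:10]/[CH:6]=[CH:3]\[CH3:2]>>C[C:7](=[CH:1]/[CH3:4])/[CH:10]=[CH:6]\[CH:3]=[CH2:2]`.

The pair shown is made of two reactions of a single class: from left to right as drawn, a [1,7]-sigmatropic hydrogen shift each time.

A single group separates the two reactions: the substituent on C7 is an ethoxycarbonyl group in the ethoxycarbonyl member and a methyl group in the methyl member. The left-hand side of each reaction is an open chain of seven carbon atoms, running C4, C1, C7, C10, C6, C3, C2, with double bonds at C1-C4, C7-C10 and C3-C6. C4 is a methylene end there, and C2 is a methyl end that carries H2. The right-hand side has the reverse ends: C4 is the methyl end carrying the former H2, and C2 is the methylene end. Between the two sides, H2-C4 forms and H2-C2 breaks. C2-C3, C6-C10 and C7-C1 each rise to a double bond, while C3-C6, C10-C7 and C1-C4 each drop to a single bond. On each side the changed group sits on C7, itself an atom with changing bonds: C7-C1 and C10-C7 meet there. Along the chain, C1 alone separates C7 from C4, whereas C10, C6 and C3 separate it from C2; C4 and C2 are the atoms of the new and the lost bond to H2.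

The reaction energies compared are electronic ones, for the gas phase; reactants and products keep the structures optimised at B3LYP-D3(BJ)/def2-SVP, at whichever level their energy is computed; both reaction energies are defined alike: the difference between the reactant and the product, each at its lowest located minimum, with the left-hand side subtracted; which member has the lower, that is the more negative, reaction energy is said only for differences above 1.0 kcal/mol. The reaction energies at B3LYP/def2-SVP are 1.6 kcal/mol (the ethoxycarbonyl member) and 3.3 kcal/mol (the methyl member); the difference comes to 1.7 kcal/mol, and the lower value belongs to the ethoxycarbonyl member. At B3LYP-D3(BJ)/def2-SVP the ethoxycarbonyl member shows a reaction energy of 0.6 kcal/mol, the methyl member one of 3.1 kcal/mol, so that the ethoxycarbonyl member lies 2.5 kcal/mol lower. The methyl member's reaction energy less the ethoxycarbonyl member's equals the energy of an exchange on paper, in which the methyl member's reaction runs forwards and the ethoxycarbonyl member's backwards. The step from B3LYP/def2-SVP to B3LYP-D3(BJ)/def2-SVP changes the reaction energy of the ethoxycarbonyl member by -1.0 kcal/mol and that of the methyl member by -0.2 kcal/mol; that takes the difference from +1.7 kcal/mol to +2.5 kcal/mol: a change of 0.8 kcal/mol. From 66 reactions of this class 164 pairs were formed and counted: signs aside, the median is 1.1 kcal/mol for a reaction energy's shift and 0.3 kcal/mol for a difference's change, and 0.7 kcal/mol bounds the change in eight pairs out of ten; of 92 pairs with a lower member at B3LYP/def2-SVP, that member is still the lower at B3LYP-D3(BJ)/def2-SVP in 82, the other one in none, and the call is too close in 10; this pair was itself counted. For a pair of the class that was not counted, the difference at B3LYP/def2-SVP is kept as the estimate at B3LYP-D3(BJ)/def2-SVP, with 0.7 kcal/mol either way covering eight cases out of ten; in 82 of the 92 ranked pairs the lower member stays the same; single reaction energies are shifted at least twice as much, 1.1 kcal/mol against 0.3 kcal/mol in the median; whether either level is right in itself, these counts do not say. In this pair the difference changes by 0.8 kcal/mol, outside the rule's 0.7 kcal/mol; the ethoxycarbonyl member stays the lower member, at B3LYP/def2-SVP and at B3LYP-D3(BJ)/def2-SVP.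

How often such an estimate holds was counted on some computed cases of the class; for further cases it may hold less often.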